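How far along its path does the saddle point of this step lie, and does it stand with the others of its class?

Let us go slowly and begin at the reactant end of the path, before any bond has started to change, where the two molecules stand as drawn: `C/[C:2](C1CC1)=[S+:1]\[O-:4].c1coc([C:5]#[CH:9])n1>>C[C@@:2]1(C2CC2)[S:1][O:4][CH:9]=[C:5]1c1ncco1`. As drawn, from left to right, this step is a 1,3-dipolar cycloaddition of a sulfine (a thiocarbonyl oxide) to an alkyne.

Take the left-hand molecule, `C/[C:2](=[S+:1]\[O-:4])C1CC1`. Its reacting atoms run in a chain: C2, S1, O4. C2 is double-bonded to S1, S1 carries the formal positive charge, and O4, singly bonded to S1, carries the formal negative charge. C2 has no hydrogen: it bears a methyl group and a cyclopropyl group, a three-membered carbon ring.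

Now the right-hand molecule, `[CH:9]#[C:5]c1ncco1`, which is a terminal alkyne. C5 and C9 are joined by the triple bond. C9 carries one hydrogen. C5 carries an oxazole ring, a five-membered ring holding one oxygen and one nitrogen, attached through the ring carbon that stands between those two atoms.

Next, compare both with the product, `C[C@@:2]1(C2CC2)[S:1][O:4][CH:9]=[C:5]1c1ncco1`. Two new bonds appear. C2-C5 forms, joining the carbon end of the chain to the alkyne carbon that bears the oxazole ring. O4-C9 forms, joining the oxygen end of the chain to the alkyne carbon that bears the hydrogen. C2-S1 drops to a single bond. C5-C9 goes from a triple bond to a double bond. S1-O4 is drawn as a single bond on both sides of the arrow. The formal charges on S1 and O4 are gone in the product as drawn.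

The product holds a ring of five atoms, which read in order C2, S1, O4, C9, C5. On that ring, C2 keeps its methyl and cyclopropyl groups and is now a stereocentre, with the configuration as drawn. C5 keeps the oxazole ring, and C9 keeps its hydrogen. At the saddle point, the reacting atoms form a ring of five atoms: C2, C5, C9, O4 and S1.

How far a bond has come means the share that it has made of its change in Wiberg bond order between the path's two ends; energies are electronic, at B3LYP-D3(BJ)/def2-SVP, in the gas phase, counted from the complex of the two partners.

The step has a barrier of 18.2 kcal/mol and a reaction energy of -56.9 kcal/mol.

The saddle point has C2-C5 at 2.59 Å (bond order 0.19) and O4-C9 at 1.82 Å (bond order 0.48).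

At the saddle point the two forming bonds have come 31% of their way on the mean; its class, 405 steps computed alike, has a median of 30%, with eight of ten from 28% to 31%: this step lies at the upper edge of that span, within a point of its end.

Up to a reaction energy of -57.5 kcal/mol, their median, these steps make up the more downhill half, with saddle points at a median of 29%; the other half at 30%: within a point of each other: in this class the two halves do not part; this step is of the less downhill half.

The 87 classes computed alike, cut in three by their median reaction energies: in the most downhill third (-107.9 kcal/mol to -31.5 kcal/mol) the classes' saddle points lie at a median of 27%, in the middle third at 39%, in the third at the uphill end (-9.5 kcal/mol to +39.7 kcal/mol) at 51%; this step's class, at -57.5 kcal/mol, is of the first third; for related steps textbooks know this direction, the more downhill the earlier the saddle point, as the Hammond postulate.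

A next step of this step's class has 2 points to allow for around the class's median: eight of ten or more of its steps keep within that. Oxidised sulfur needs a larger basis than def2-SVP. On the same geometries the more reliable ωB97M-V/def2-TZVP gives this step a barrier of 26.7 kcal/mol and a reaction energy of -48.5 kcal/mol. At ωB97M-V/def2-TZVP the median reaction energy for this step's class would be about -50 kcal/mol in place of -57.5 kcal/mol.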